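Two bonds have to be made in `C[C:9]#[N+:2][CH2-:6].N#CC[C:1]1=[CH:7]CCCC1>>C[C:9]1=[N:2][CH2:6][C@:1]2(CC#N)CCCC[C@H:7]12`: C9-C7 and C6-C1. The step drawn here, read from left to right, is a 1,3-dipolar cycloaddition of a nitrile ylide to an alkene. In the drawn ylide, C9 carries a methyl group and is triple-bonded to N2, and N2 is joined to the methylene carbon C6. N2 bears the formal positive charge and C6 the formal negative one. In the alkene, C1 carries the cyanomethyl group and C7 a hydrogen, and both atoms belong to a six-membered ring. The new connections join C9 to C7 and C6 to C1. No bond breaks outright in the drawing: the C7-C1 double bond drops to a single bond, and the triple bond of the ylide ends as a double bond. The product holds a new five-membered ring fused to the six-membered ring, and it carries no formal charges.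

The saddle point and the minima on both sides were optimised at B3LYP-D3(BJ)/def2-SVP, and each other level is a single point on those geometries. How high is the barrier on the way to the new ring? How far does that number differ from level to level? What reaction energy belongs to each level? Unless the sentence names something else, read every energy as electronic energy at B3LYP-D3(BJ)/def2-SVP in the gas phase and every barrier as measured from the separated molecules.

The single points are taken one functional after another, with two basis sets for the first of them. For the opening single point, set against B3LYP-D3(BJ)/def2-SVP, M06-2X/6-311+G(d,p)//B3LYP-D3(BJ)/def2-SVP raises the barrier, counted from the separated molecules, by 1.9 kcal/mol; both barriers are in electronic energy in the gas phase. With the second basis set on that functional, set against B3LYP-D3(BJ)/def2-SVP, M06-2X/def2-TZVP//B3LYP-D3(BJ)/def2-SVP raises the barrier, counted from the separated molecules, by 3.7 kcal/mol; both barriers are in electronic energy in the gas phase. Staying with this basis set and changing the functional, set against B3LYP-D3(BJ)/def2-SVP, PBE0-D3(BJ)/def2-TZVP//B3LYP-D3(BJ)/def2-SVP raises the barrier, counted from the separated molecules, by 1.2 kcal/mol; both barriers are in electronic energy in the gas phase. The last single point brings in a third functional: set against B3LYP-D3(BJ)/def2-SVP, ωB97X-D/6-311+G(d,p)//B3LYP-D3(BJ)/def2-SVP raises the barrier, counted from the separated molecules, by 3.4 kcal/mol; both barriers are in electronic energy in the gas phase.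

On the way from the two reactants to the saddle point, level after level on the same structures (the saddle point and the minima on both sides, from B3LYP-D3(BJ)/def2-SVP), the barrier in electronic energy above the separated molecules in the gas phase reads 5.3 kcal/mol at B3LYP-D3(BJ)/def2-SVP, 7.2 kcal/mol at M06-2X/6-311+G(d,p), 9.0 kcal/mol at M06-2X/def2-TZVP, 6.5 kcal/mol at PBE0-D3(BJ)/def2-TZVP and 8.7 kcal/mol at ωB97X-D/6-311+G(d,p).

What remains is the whole step, from the two reactants to the fused product. The geometry's own level assigns it a -69.9 kcal/mol reaction energy between the separate, relaxed molecules of the two sides, in electronic energy at B3LYP-D3(BJ)/def2-SVP in the gas phase. The opening single point returns a -75.5 kcal/mol reaction energy between the separate, relaxed molecules of the two sides, in electronic energy at M06-2X/6-311+G(d,p)//B3LYP-D3(BJ)/def2-SVP in the gas phase. Its partner on the second basis set gives a -72.2 kcal/mol reaction energy between the separate, relaxed molecules of the two sides, in electronic energy at M06-2X/def2-TZVP//B3LYP-D3(BJ)/def2-SVP in the gas phase. The next single point stands at a -75.7 kcal/mol reaction energy between the separate, relaxed molecules of the two sides, in electronic energy at PBE0-D3(BJ)/def2-TZVP//B3LYP-D3(BJ)/def2-SVP in the gas phase. The series closes with a -77.8 kcal/mol reaction energy between the separate, relaxed molecules of the two sides, in electronic energy at ωB97X-D/6-311+G(d,p)//B3LYP-D3(BJ)/def2-SVP in the gas phase.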